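What could the forecaster see, and what not? It had the structures, the bonds that change, the level and the medium, and it had no number from the calculation. The drawing it worked from is this: `C/[N+:3]([CH2-:5])=[CH:7]\C.C/[CH:6]=[CH:8]\CC#N>>C[N:3]1[CH2:5][C@@H:6](C)[C@@H:8](CC#N)[C@H:7]1C`. The step drawn here, read from left to right, is a 1,3-dipolar cycloaddition of an azomethine ylide to an alkene. Partner A is `[CH2-:5]/[N+:3](C)=[CH:7]/C`, which bears N3, C5 and C7, and partner B is `C/[CH:6]=[CH:8]\CC#N`, which bears C6 and C8.

What can be read off the drawing? In partner A, N3 carries a methyl group and stands between C5, a methylene end, and C7, which bears a methyl group. In partner B, C6 bears a methyl group and C8 bears a cyanomethyl group, with one methylene between C8 and the cyano group. Two bonds form, C7-C8 and C5-C6, and they close a ring of five atoms.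

The drawing alone leaves three things open: how high the barrier is, how long the two new bonds are at the saddle point, and where on the path that saddle point stands. The forecaster reasoned that the one methylene would insulate the cyano group from the alkene. It concluded that the alkene would count as unactivated, and it reasoned that the filled orbital of partner A would have to do the work. The forecaster thought partner A reactive enough to attack such an alkene. It expected an added cost at C7 from the methyl group there. On this reasoning the forecaster guessed a figure for the barrier.

For the distances, the forecaster reasoned that C5 would be the more nucleophilic end of partner A. It expected C7 to have a harder approach to C8, and it guessed a longer distance for C7-C8 than for C5-C6. The forecaster expected both distances to stay long. It concluded that an unactivated alkene and an exothermic step should place the transition state on the early side.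

Each of these claims needs a number, and the distances are the easiest place to start. The optimised saddle point has a C5-C6 distance of 2.45 Å at the transition state. The forecast of 2.22 Å for C5-C6 came out 0.23 Å too short. The other forming bond comes in at a C7-C8 distance of 2.59 Å. The forecast of 2.36 Å for C7-C8 came out 0.23 Å too short. What are these distances to be set against? The closed ring has a C5-C6 distance of 1.56 Å at the product end of the path and a C7-C8 distance of 1.58 Å.

Energies call for a convention before anything can be compared: unless the sentence names something else, read every energy as electronic energy at ωB97M-V/def2-TZVP on geometries from B3LYP-D3(BJ)/def2-SVP in the gas phase and every barrier as measured from the separated molecules. Over the whole step, the calculation arrives at a reaction energy of -77.6 kcal/mol at ωB97M-V/def2-TZVP//B3LYP-D3(BJ)/def2-SVP in the gas phase, in electronic energy, between the separate, relaxed molecules of the two sides. Where, then, does the saddle point lie? One figure for it is a barrier of 3.3 kcal/mol at ωB97M-V/def2-TZVP//B3LYP-D3(BJ)/def2-SVP in the gas phase, in electronic energy, above the complex of the two partners. A second figure is a barrier of 2.9 kcal/mol at B3LYP/6-31G(d)//B3LYP-D3(BJ)/def2-SVP in the gas phase, in electronic energy, above the separated molecules. The figure that the question asks for is a barrier of -3.6 kcal/mol at ωB97M-V/def2-TZVP//B3LYP-D3(BJ)/def2-SVP in the gas phase, in electronic energy, above the separated molecules. The blind forecast of 19.0 kcal/mol for the barrier in electronic energy above the separated molecules at ωB97M-V/def2-TZVP//B3LYP-D3(BJ)/def2-SVP in the gas phase came out 22.6 kcal/mol too high. The separated molecules first bind to a complex that lies 6.9 kcal/mol below them; the saddle point lies above that complex and below the separated molecules: hence the minus sign.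

What does the approach cost each partner, and what comes back for it? The electronic distortion energy of partner A at B3LYP-D3(BJ)/def2-SVP in the gas phase, 4.6 kcal/mol, is smaller than that of partner B, 6.1 kcal/mol. Against that cost stands an electronic interaction energy of -18.3 kcal/mol between the two distorted partners at the transition state at B3LYP-D3(BJ)/def2-SVP in the gas phase.

The last question needs a measure of how far the bonds have changed, and a measure of charge helps as well: the charges are IAO charges and the bond orders are of Wiberg's kind, in the IAO basis, at B3LYP-D3(BJ)/def2-SVP. Has any charge moved between the partners? Partner A has given up 0.15 e of charge at the transition state, and partner B has taken up 0.15 e of charge at the transition state. And the new bonds? The saddle point has C5-C6 with a bond order of 0.25 at the transition state and C7-C8 with a bond order of 0.21. Among the bonds already present in the partners, the calculation has C7-N3 with a bond order of 1.34, C5-N3 with a bond order of 1.32 and C8-C6 with a bond order of 1.65. Set on the scale of the whole path, C5-C6 stands at 22% of its change in bond order, and C7-C8 stands at 19% of its change in bond order. On average the two forming bonds stand at 20% of their change in bond order. Where on the path does that place the saddle point? The blind forecast that the transition state would be early holds: this is an early transition state.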